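`[CH:3]#[N+:5][O-:9].O=C1C=CC(=O)N1C[CH:7]=[CH2:1]>>O=C1C=CC(=O)N1C[C@@H:7]1[O:9][N:5]=[CH:3][CH2:1]1`

`Br[C:3]#[N+:5][O-:9].O=C1C=CC(=O)N1C[CH:7]=[CH2:1]>>O=C1C=CC(=O)N1C[C@H:7]1[O:9][N:5]=[C:3](Br)[CH2:1]1`

The two reactions shown share their class: either one, taken from left to right as drawn, is a 1,3-dipolar cycloaddition of a nitrile oxide to an alkene.

One group separates the hydrogen member from the bromo member: C3 carries a hydrogen atom in the hydrogen member and a bromine atom in the bromo member. On the left-hand side of each reaction stand two molecules. One is the nitrile oxide, the chain C3, N5, O9, with a positive formal charge on N5 and a negative one on O9. The other is the alkene, whose C1 is a terminal methylene and whose C7 carries a methylene group linked to the nitrogen of a maleimide ring. On the right-hand side of each stands one molecule, with a new ring of five atoms, O9, N5, C3, C1 and C7, and with no formal charges. Its new bonds are C3-C1 and O9-C7. C1-C7 drops to a single bond, and C3-N5, a triple bond on the left, is a double bond on the right. Neither reaction, as drawn, breaks a bond completely. The changed group stands directly on C3 on both sides, and C3 is one of the atoms whose bonds change; on the right-hand side that places the group on the ring, next to C1 and N5.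

For both members the reaction energy is taken between the separate, relaxed molecules of the two sides, right-hand side less left-hand side; the four numbers rest on the structures optimised at B3LYP-D3(BJ)/def2-SVP, on which the harmonic frequencies are computed at the same level; two reaction energies within 1.0 kcal/mol of each other are too close to call; otherwise the more negative one is named as the lower; the level B3LYP-D3(BJ)/def2-SVP and the gas phase are common to the four reaction energies; each free energy is that of ideal gases at 1 atm and 298.15 K; two molecules end as one in both reactions: translation and rotation are given up for vibration, a loss of entropy that the free energy counts and the electronic energy does not. In electronic energy the hydrogen member shows a reaction energy of -46.6 kcal/mol, the bromo member one of -54.7 kcal/mol; the difference comes to 8.1 kcal/mol, and the lower value belongs to the bromo member. In free energy, -29.0 kcal/mol is computed as the reaction energy of the hydrogen member, -37.3 kcal/mol as that of the bromo member: the bromo member is lower in reaction energy by 8.3 kcal/mol. Subtracting the hydrogen member's reaction energy from the bromo member's gives the energy of a formal exchange: the bromo member's reaction forwards, the hydrogen member's backwards. On going from electronic energy to free energy the reaction energy of the hydrogen member shifts by +17.6 kcal/mol, the one of the bromo member by +17.4 kcal/mol; the difference reads -8.1 kcal/mol in electronic energy and -8.3 kcal/mol in free energy and so changes by 0.2 kcal/mol. In this class, where 865 pairs of 961 reactions are counted, the median sizes are 17.2 kcal/mol for the shift of a reaction energy and 0.5 kcal/mol for the change of a difference; in eight pairs out of ten the change stays at 1.0 kcal/mol or less; a lower member can be named in electronic energy in 624 pairs: in free energy the same member is lower in 553, the other in none, and the call is too close in 71; this pair was itself counted. Given a further pair from this class, no correction is applied: the difference in electronic energy is taken over in free energy, and eight times out of ten that misses by 1.0 kcal/mol or less; in 553 of the 624 ranked pairs the lower member stays the same; the 0.5 kcal/mol of a difference compares with 17.2 kcal/mol for a reaction energy on its own: at least double; what is measured is the change of the kind of energy, not the error of the harmonic treatment. In this pair the difference changes by 0.2 kcal/mol, within the rule's 1.0 kcal/mol; the ranking is the same both times: the bromo member lies lower in electronic energy and in free energy.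

How often such an estimate holds was counted on some computed cases of the class; for further cases it may hold less often.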